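I start from the step as drawn: `C1CC1[C:5](=[CH2:7])[CH2:4][S:1][C:9]#[N:8]>>C1CC1[C:5]([CH2:7][N:8]=[C:9]=[S:1])=[CH2:4]`.

The forecaster's first thought: this should be one concerted move, with no charged or radical intermediate.

As drawn, from left to right, this step is a [3,3]-sigmatropic rearrangement of an allylic cyanate or thiocyanate to an isocyanate or isothiocyanate.

I read the structures before anything else. C4 carries S1. S1 is joined to C9, and C9 is triple-bonded to N8. C4 is also joined to C5. C5 carries the cyclopropyl group and is double-bonded to C7. In the product, N8 is bonded to C7, and C4 has become a methylene end. N8-C7 forms. S1-C4 breaks. C5-C7 drops to a single bond, and C4-C5 rises to a double bond. N8-C9 drops to a double bond, and C9-S1 rises to a double bond. The reacting atoms C4, C5, C7, N8, C9 and S1 form a ring of six atoms at the transition state. That is all I take from the drawing. I commit to it and move on.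

Now the forecaster's reasoning, step by step. The cyclopropyl group stands on C5, the central carbon of the allyl unit. Neither N8-C7 nor S1-C4 touches C5. The forecaster expected that group to trim the barrier only slightly. The forecaster guessed one definite barrier for the step.

Next, the position of the transition state. The forecaster reasoned that an isothiocyanate should be more stable than a thiocyanate. It expected a moderately exothermic step. It concluded that the transition state should be neither strongly reactant-like nor strongly product-like. The forecaster guessed a central position.

Then the two distances. The forecaster pictured the breaking carbon-sulfur bond as long and weak. It pictured the forming carbon-nitrogen bond as shorter and stronger. The transition state should therefore be loose on the sulfur side and comparatively tight on the nitrogen side. The forecaster guessed one distance for each bond.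

Now the calculation, and I take the breaking bond to begin with. The optimised reactant has an S1-C4 distance of 1.87 Å at the reactant end of the path. Then comes an S1-C4 distance of 2.59 Å at the transition state. The forecast of 2.45 Å for S1-C4 turned out 0.14 Å too short, which counts as a hit.

The forming bond is my next question. The computed path ends with an N8-C7 distance of 1.43 Å at the product end of the path. Against that stands an N8-C7 distance of 2.15 Å at the transition state. The forecast of 2.15 Å for N8-C7 turned out exactly right, which counts as a hit.

Now the energy. What follows is electronic energy at ωB97M-V/def2-TZVP on geometries from B3LYP-D3(BJ)/def2-SVP in the gas phase, with each barrier counted from the minimum at the reactant end of the path, wherever nothing else is named. For the whole step I get a -2.9 kcal/mol reaction energy between the minima at the two ends of the path, in electronic energy at ωB97M-V/def2-TZVP//B3LYP-D3(BJ)/def2-SVP in the gas phase. The climb itself comes out as a 27.0 kcal/mol barrier above the minimum at the reactant end of the path, in electronic energy at ωB97M-V/def2-TZVP//B3LYP-D3(BJ)/def2-SVP in the gas phase. The blind forecast of 27.0 kcal/mol for the barrier in electronic energy above the minimum at the reactant end of the path at ωB97M-V/def2-TZVP//B3LYP-D3(BJ)/def2-SVP in the gas phase turned out exactly right, which counts as a hit.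

Last question: how far have the bonds come? The bond orders are of Wiberg's kind, in the IAO basis and the charges are IAO charges, at B3LYP-D3(BJ)/def2-SVP. The forming bond shows a bond order of 0.31 for N8-C7 at the transition state, and the breaking bond shows a bond order of 0.32 for S1-C4. The two bonds around C9 carry a bond order of 1.52 for C9-S1 and a bond order of 2.40 for N8-C9. The carbon frame carries a bond order of 1.48 for C4-C5 and a bond order of 1.40 for C5-C7.

I check sulfur too. It starts from a charge of 0.22 e on S1 at the reactant end of the path, and then comes a charge of 0.00 e on S1 at the transition state.

Now the progress of the two main bonds. N8-C7 has made 31% of its change in bond order. S1-C4 has made 66% of its change in bond order. Along the path S1-C4 changes before N8-C7. The calculation also has a synchronicity of 0.64 at the transition state. On average the two forming and breaking bonds stand at 48% of their change in bond order at the transition state. The blind forecast that the transition state would be central holds: this is a central transition state.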